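The drawn structure is `c12c(S(=O)([C:7]([CH:5]3[CH2:2][CH2:1][CH2:3][CH2:4][CH2:6]3)=C2)=O)c(c(Cl)c(c1)OCC(=O)O)Cl`. Begin at the carboxylic acid, whose carbon carries a methylene group, and follow that methylene through an ether oxygen onto a benzene ring. Next to the ether, neighbouring ring carbons carry a pair of chlorine atoms. The benzene ring shares an edge with a five-membered ring holding a sulfone sulfur. Bonded to that sulfur is C7, which is double-bonded to a ring methine carbon. Bond C7-C5 then leads to the moving part, a saturated six-membered ring running C5-C6-C4-C3-C1-C2 and back to C5.

The motion is a cyclohexane ring moving out of its chair. Does C7 stand axial or equatorial on C5 at the start? What shape does the ring reach? How does its pucker compare at the three points? How much energy does the step cost, and where does the second minimum lie?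

Both geometries and energies are those of a neural network potential, OrbMol v2. C7 on C5 is equatorial in the starting chair. From the chair the ring goes over to a twist-boat. The potential was fitted to ωB97M-V with def2-TZVPD. The total pucker of the ring reads 0.59 Å at the saddle, against 0.58 Å in the chair and 0.79 Å in the twist-boat.

Gas-phase electronic energy is meant, measured from the starting minimum. The step takes a climb of 11.2 kcal/mol to the saddle point. A single starting conformer underlies the barrier. The second minimum sits 5.4 kcal/mol above the first. The twist-boat then faces a return barrier of 5.8 kcal/mol. The opposite chair lies beyond this step and was not calculated.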